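`C[C:4](C)=[CH:3]/[CH:8]=[CH:2]\[N:1]=[C:9]=O`

Six atoms carry the whole event: N1, C2, C8, C4, C3 and C9, which at the transition state stand as a ring of six reacting atoms. The reactant `C[C:4](C)=[CH:3]/[CH:8]=[CH:2]\[N:1]=[C:9]=O` is an open chain. At one end sits C4 with its two methyl groups, joined by a double bond to C3. Then come C8 and C2, also joined by a double bond, then N1, and at the other end C9, the carbon of the isocyanate group, which also bears the oxygen.

The product `C[C:4]1(C)[CH:3]2[C:9](=O)[N:1]=[CH:2][CH:8]21` is bicyclic. The new bond C3-C9 forms and gives a ring of five atoms: C3, C9, N1, C2 and C8. The new bond C4-C8 forms and gives a ring of three atoms: C4, C3 and C8. The two rings share the link between C3 and C8.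

The drawn structures also show what happens to the multiple bonds. C4-C3 drops to a single bond, C8-C2 drops to a single bond and C9-N1 drops to a single bond, while C2-N1 rises to a double bond. The carbonyl oxygen stays on C9 throughout.

Three things are open. Do the two new bonds close together or one after the other? Where on the way does the top of the climb lie? And how high is it?

To follow bonds that are neither present nor absent, a scale is needed: the bond orders are of Wiberg's kind, in the IAO basis and the charges are IAO charges. The energies need a convention as well: what follows is electronic energy at B3LYP-D3(BJ)/def2-SVP in the gas phase wherever nothing else is named, with each barrier counted from the minimum at the reactant end of the path.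

Which of the two closures comes sooner? On this the calculation is clear: along the path C4-C8 lags behind C3-C9.

Where does the saddle point stand? By the computed path, the transition state lies at 39% of the stretch of the path in which the bonds change. What to look at there is the pair of distances that will become the two ring bonds, one from C9 and one from C4: 39% into the stretch of the path in which the bonds change, the electronic energy at B3LYP-D3(BJ)/def2-SVP in the gas phase stands at 45.3 kcal/mol above the minimum at the reactant end of the path; C4-C8 is 2.31 Å long (bond order 0.24), C3-C9 is 1.68 Å long (0.72).

How high is the climb? The path's own top corresponds to a barrier in electronic energy above the minimum at the reactant end of the path at B3LYP-D3(BJ)/def2-SVP in the gas phase that comes to 45.3 kcal/mol. A single-point energy on the same geometries yields a barrier in electronic energy above the minimum at the reactant end of the path at ωB97M-V/def2-TZVP//B3LYP-D3(BJ)/def2-SVP in the gas phase that comes to 45.2 kcal/mol.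

What remains is the product side of the path, where the ring of three atoms has to be completed. The thing to watch at the close of the stretch is the distance across that small ring, set against the bond in the ring of five: 99% into the stretch of the path in which the bonds change, the electronic energy at B3LYP-D3(BJ)/def2-SVP in the gas phase stands at 23.4 kcal/mol above the minimum at the reactant end of the path; C4-C8 is 1.68 Å long (bond order 0.83), C3-C9 is 1.51 Å long (0.94).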